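In the reactant `N/[C:8](O)=[N:6]\C[C:4](=O)[OH:9]`, C8 carries an amino group and a hydroxyl group and is doubly bonded to N6. From N6 a methylene group leads to C4, the carbon of a carboxylic acid, which bears a carbonyl oxygen and the hydroxyl oxygen O9. In the product `N[C:8](O)([N:6]1C[C:4]1=O)[OH:9]`, N6 is bonded to C4, and these two atoms and the methylene carbon make up a three-membered ring that keeps the carbonyl group. O9 now sits on C8 with its hydrogen. Four bonds therefore change in the same step. C4-N6 forms, C8-O9 forms, C4-O9 breaks, and C8-N6 drops to a single bond. The hydroxyl group thus passes from the acid carbon to the carbon next to nitrogen while the nitrogen takes its place on C4. At the saddle point the reacting atoms C4, N6, C8 and O9 form a ring of four atoms. The saddle point and the minima on both sides of it were optimised at B3LYP-D3(BJ)/def2-SVP in the gas phase; every other level enters as a single point on those geometries. How high is the barrier of this exchange, and how much does the number move when the level changes? One convention comes ahead of the energies: unless something else is named, an energy here is an electronic energy at B3LYP-D3(BJ)/def2-SVP in the gas phase, and a barrier is counted from the minimum at the reactant end of the path. As for the height of the climb, on the geometries optimised at B3LYP-D3(BJ)/def2-SVP, the saddle point's and those of the minima on both sides, the barrier in electronic energy above the minimum at the reactant end of the path in the gas phase comes to 78.0 kcal/mol at B3LYP/def2-SVP, 76.1 kcal/mol at ωB97M-V/def2-TZVP and 77.6 kcal/mol at B3LYP-D3(BJ)/def2-SVP. What does the step cost between its end points? For the geometry's own level the calculation gives a reaction energy of 46.3 kcal/mol in electronic energy between the minima at the two ends of the path at B3LYP-D3(BJ)/def2-SVP in the gas phase. The same functional with its correction term left out yields a reaction energy of 46.4 kcal/mol in electronic energy between the minima at the two ends of the path at B3LYP/def2-SVP//B3LYP-D3(BJ)/def2-SVP in the gas phase. The remaining level yields a reaction energy of 44.4 kcal/mol in electronic energy between the minima at the two ends of the path at ωB97M-V/def2-TZVP//B3LYP-D3(BJ)/def2-SVP in the gas phase. Now the shifts of the barrier against the geometry's own level. The calculation finds that at B3LYP-D3(BJ)/def2-SVP, in electronic energy, the D3(BJ) dispersion term moves the barrier, counted from the minimum at the reactant end of the path, by 0.4 kcal/mol, which counts as about the same. The calculation also finds that going from B3LYP-D3(BJ)/def2-SVP to ωB97M-V/def2-TZVP//B3LYP-D3(BJ)/def2-SVP, in electronic energy in the gas phase, lowers the barrier, counted from the minimum at the reactant end of the path, by 1.5 kcal/mol.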